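Question: which bonds change in the step `C[N+:9](C)([O-:7])[CH2:1][CH2:8]CCl>>C[N:9](C)[OH:7].ClC[CH:8]=[CH2:1]`, and what stands on each side of it?

The step drawn here, read from left to right, is a Cope elimination.

Two methyl groups sit on N9, and a chloromethyl group sits on C8. The left side holds one molecule, an amine oxide, with a formal positive charge on N9 and a formal negative charge on O7. C1 and C8 are both methylene carbons, and H8 is one of the two hydrogens on C8. The right side holds two neutral molecules. One is the hydroxylamine `C[N:9](C)[OH:7]`, which carries N9, O7 and H8. The other is allyl chloride, `[CH2:1]=[CH:8]CCl`, which carries C1 and C8. Two bonds break: H8-C8 and C1-N9. The carbon that loses H8 and the carbon that loses N9 are neighbours. H8-O7 forms, and the negatively charged oxygen of the left side becomes the hydroxyl oxygen of the right side. C8-C1 rises to a double bond.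

Everything here is at B3LYP-D3(BJ)/def2-SVP in the gas phase, the geometries and harmonic frequencies too; a reaction energy here is the product side's energy less the reactant side's, taken between the separate, relaxed molecules of the two sides; the class is one in which one molecule becomes two.

The correction of this step is -4.4 kcal/mol: its reaction energy is 9.4 kcal/mol in electronic energy and 5.0 kcal/mol with zero-point energy.

The correction is a change in zero-point energy, the energy that every vibration keeps even at absolute zero: one molecule ends as two, so some vibrations have turned into free motion, and the product side holds less zero-point energy.

Class aside, over 8,144 computed steps in which one molecule becomes two, none larger than 24 non-hydrogen atoms, the corrections centre on a median of -3.8 kcal/mol, with four in five between -5.0 kcal/mol and -2.4 kcal/mol; so a step of no known class is estimated by its electronic reaction energy less 3.8 kcal/mol, with 1.4 kcal/mol as the margin.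

Narrowed to this class (66 counted steps) the median correction is -4.0 kcal/mol and four in five fall between -4.3 kcal/mol and -3.6 kcal/mol; this step's own correction lies under that range.

To estimate the reaction energy with zero-point energy of a further step of this class, take 4.0 kcal/mol off its electronic reaction energy and allow 0.4 kcal/mol, that range's farthest reach from its median; a margin here is on the correction alone, not on the reaction energy's own accuracy.

For this step the coarser estimate is 5.6 kcal/mol, the computed value 5.0 kcal/mol: 0.6 kcal/mol away, inside the coarser rule's margin of 1.4 kcal/mol.

The class's rule, worked likewise: 9.4 kcal/mol less 4.0 kcal/mol gives 5.4 kcal/mol, 0.4 kcal/mol from the computed 5.0 kcal/mol, inside the class's margin of 0.4 kcal/mol; on this step the class's rule is the closer of the two; since the class's margin is the longer side of the class's range, a step beyond the end nearer the median can still lie inside that margin.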